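`C[Si](C)(C)O[C:2]1=[C:1](C)[CH2:3][S@@:4](=O)[O:9][CH2:5]1>>C[Si](C)(C)O[C:2]([C:1](C)=[CH2:3])=[CH2:5].O=[S:4]=[O:9]`

`C[C:1]1=[C:2](c2c(F)c(F)c(F)c(F)c2F)[CH2:5][O:9][S@:4](=O)[CH2:3]1>>C[C:1]([C:2](c1c(F)c(F)c(F)c(F)c1F)=[CH2:5])=[CH2:3].O=[S:4]=[O:9]`

Read from left to right, both reactions drawn here are of one class: each is a retro-hetero-Diels-Alder loss of sulfur dioxide from a sultine to a diene.

What stays the same in the trimethylsiloxy member and the pentafluorophenyl member is the six-membered ring, which runs through C1, C2, C5, O9, S4 and C3 and closes by the link from C3 back to C1. C1 and C2 share the ring double bond, and C1 carries a methyl group. C3 and C5 are methylene carbons, and S4 carries a doubly bonded oxygen besides the ring oxygen O9. In each reaction two bonds break: C3-S4 and C5-O9. No new bond forms between atoms that are apart in the reactant. C3-C1 rises to a double bond, C2-C5 rises to a double bond, O9-S4 rises to a double bond, and C1-C2 drops to a single bond. The one group that is changed stands on C2. In the trimethylsiloxy member, C2 bears an oxygen that carries a silicon with three methyl groups. In the pentafluorophenyl member, C2 bears a benzene ring through one of its carbons, with fluorine on each of the five remaining ring positions. C2 itself breaks no bond; it belongs to C1-C2 and C2-C5, and it stands next to C5, the carbon bonded to O9. The products are sulfur dioxide, which holds S4 and O9, and a diene on the carbon chain C3, C1, C2, C5, with the methyl group on C1 and the changed group on C2.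

The kind of energy and the level stay the same throughout: electronic energy, at B3LYP-D3(BJ)/def2-SVP; both media use one set of geometries, optimised in the gas phase; gaps of 1.0 kcal/mol or less are left uncalled; the zero of both barriers is the reactant at its lowest located minimum. In the gas phase one finds a barrier of 18.0 kcal/mol for the trimethylsiloxy member and of 20.5 kcal/mol for the pentafluorophenyl member; between the two lies a gap of 2.5 kcal/mol, the trimethylsiloxy member being the lower. For the trimethylsiloxy member the barrier in a conductor-like polarizable continuum model of toluene is 18.1 kcal/mol, for the pentafluorophenyl member it is 20.6 kcal/mol; the trimethylsiloxy member's is the lower by 2.5 kcal/mol. With the change of medium the trimethylsiloxy member's barrier moves by +0.1 kcal/mol and the pentafluorophenyl member's by +0.1 kcal/mol; the gap, the pentafluorophenyl member's barrier less the trimethylsiloxy member's, stays at +2.5 kcal/mol: unchanged to the tenth. Among 289 counted pairs that 249 reactions of the class form, by size, the median move is 0.3 kcal/mol for a barrier and 0.2 kcal/mol for a gap, and eight gaps of ten move by 0.5 kcal/mol or less; where the gap is called in the gas phase, in 148 pairs, the order holds in the conductor-like model of toluene in 138, turns in none and is too close to call in 10; the count takes in this pair too. When a further pair of the class is taken up, carry the gap over from the gas phase to the conductor-like model of toluene unchanged and allow 0.5 kcal/mol, which covers eight cases of ten; the barriers themselves move somewhat further: 0.3 kcal/mol in the median against 0.2 kcal/mol, less than twice as far; these numbers are on the change of medium alone, not on how true the continuum model is. With 0.0 kcal/mol, the move of this pair's gap lies within the allowance of 0.5 kcal/mol; and the order stands: the lower barrier is the trimethylsiloxy member's in the gas phase and in the conductor-like model of toluene.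

How often such an estimate holds was counted on some computed cases of the class; for further cases it may hold less often.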